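Where on its path does the saddle point of `COC(=O)[C:8](C#N)=[N+:7]=[N-:9].C[C:1]#[CH:4]>>COC(=O)[C@@:8]1(C#N)[N:7]=[N:9][CH:4]=[C:1]1C` lie, and where does that place this step among the steps of its class?

Two bonds have to be made, C8-C1 and N9-C4. C8-N7 drops to a single bond, and C1-C4 drops from a triple to a double bond. No bond breaks as drawn, and N7-N9 stands as a double bond on both sides of the arrow. As drawn, from left to right, this step is a 1,3-dipolar cycloaddition of a diazo compound to an alkyne.

The diazo compound is `COC(=O)[C:8](C#N)=[N+:7]=[N-:9]`. Its reacting chain runs C8, N7, N9: C8 is the carbon, N7 carries the formal plus charge, and N9, at the end of the chain, carries the formal minus charge. Beside N7, C8 bears two groups, a methyl ester group and a cyano group, and it has no hydrogen. N9 bears no substituent. The alkyne is `[CH:4]#[C:1]C`. Its two reacting atoms differ as drawn: C1 carries a methyl group, and C4 is the terminal carbon with its one hydrogen. The labels fix the orientation of the addition. The carbon end of the diazo compound, with its ester and cyano groups, meets the methyl-bearing C1, and the nitrogen end N9 meets the hydrogen-bearing C4.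

The product is `COC(=O)[C@@:8]1(C#N)[N:7]=[N:9][CH:4]=[C:1]1C`. Its ring has five members, in the order C8, N7, N9, C4, C1. The ring holds two double bonds, N7-N9 and C1-C4, and neither formal charge remains. C8 is now a saturated ring carbon with four different neighbours, namely N7, C1, the ester carbon and the cyano carbon, and it is drawn as a stereocentre. The methyl group stands on the ring carbon next to C8, and the hydrogen on C4 stands on the ring carbon next to N9. The ester and cyano groups and the methyl group thus sit on neighbouring ring atoms.

Counted from the complex of the two partners, the energies are electronic, at B3LYP-D3(BJ)/def2-SVP in the gas phase; how far a bond has come is measured by the share made of its change in Wiberg bond order from end to end of the path. 23.2 kcal/mol is the barrier, -32.3 kcal/mol the reaction energy. The saddle point has C8-C1 at 2.34 Å (bond order 0.26) and N9-C4 at 2.08 Å (bond order 0.37). On the mean the two forming bonds have come 30% of their way at the saddle point; the 233 steps of its class computed alike show a median of 27%, eight of ten between 23% and 30%: this step lies at the upper edge of that span, within a point of its end. Halved at the median of their reaction energies, -44.0 kcal/mol, these steps show a median of 25% at the saddle points of the more downhill half and of 28% in the other half: in this class the bonds have come less far at the saddle points of the more downhill steps; this step is of the less downhill half. Beside two other classes computed alike, from the most downhill on, each with its median reaction energy and the median of how far the bonds have come at its saddle points: this step's class, 233 steps: -44.0 kcal/mol, 27%; a [3,3]-sigmatropic rearrangement of an allylic cyanate or thiocyanate to an isocyanate or isothiocyanate, 162 steps: -29.8 kcal/mol, 38%; a loss of carbon monoxide from a furan-2,3-dione to an alpha-oxoketene, 158 steps: +18.8 kcal/mol, 69%. Eight of ten or more of the steps of this step's class keep within 4 points of its median; allow for as much on a next step of the class; less far the more downhill that next step is.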